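Could you walk me through `CC[C:1](=O)[O:9]/[C:2](C)=[N:8]/COC>>CC[C:1](=O)[N:8](COC)[C:2](C)=[O:9]` and tell me how high its barrier is?

Gladly, and we begin with the bonds that have to be made and broken. N8-C1 forms and O9-C1 breaks. Read the left side with me, `CC[C:1](=O)[O:9]/[C:2](C)=[N:8]/COC`. C1 is the carbonyl carbon of the propanoyl group, and it is tied through O9 to C2. C2 carries a methyl group and a double bond to N8, and N8 in turn bears the methoxymethyl group. The chain of C1, O9, C2 and N8 links the two atoms of the new bond, so the group moves within one molecule.

Now the right side, `CC[C:1](=O)[N:8](COC)[C:2](C)=[O:9]`. N8 holds three carbons: C1, C2 and the methylene carbon of the methoxymethyl group. O9 stands on C2 alone, as a carbonyl oxygen. In the same step, C2-N8 drops to a single bond and C2-O9 rises to a double bond. The ethyl group on C1 and the methyl group on C2 stay where they are, and so does the methoxymethyl group on N8.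

As drawn, from left to right, this step is a Mumm rearrangement.

We need two conventions for the path. Bond orders are Wiberg bond orders in the IAO basis. Here the level is B3LYP-D3(BJ)/def2-SVP in the gas phase, energies are told in electronic energy and a barrier is measured from the minimum at the reactant end of the path, save where something else is named.

To follow the path, keep your eye on C1 and on the two atoms N8 and O9. 1% into the stretch of the path in which the bonds change, the electronic energy at B3LYP-D3(BJ)/def2-SVP in the gas phase stands at 3.5 kcal/mol above the minimum at the reactant end of the path; N8-C1 is 2.37 Å long (bond order 0.05), O9-C1 is 1.44 Å long (0.85).

Where does the transition state lie? The transition state lies at 30% of the stretch of the path in which the bonds change. And what position does that give the transition state, judged by N8-C1 and O9-C1? At the transition state the two forming and breaking bonds stand, on average, at 42% of their change in bond order; under 40% counts as early and over 60% as late, so it is central; the per cent of the stretch measures something else, the place on the way.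

How high does the transition state stand? The climb comes out as a 13.5 kcal/mol barrier at B3LYP-D3(BJ)/def2-SVP in the gas phase, in electronic energy, above the minimum at the reactant end of the path. Beside it stands a 15.5 kcal/mol barrier at ωB97M-V/def2-TZVP//B3LYP-D3(BJ)/def2-SVP in the gas phase, in electronic energy, above the minimum at the reactant end of the path. The path runs in one stage.

Now turn back to C1, N8 and O9 on the other side of the transition state. 76% into the stretch of the path in which the bonds change, the electronic energy at B3LYP-D3(BJ)/def2-SVP in the gas phase stands at 11.5 kcal/mol below the minimum at the reactant end of the path; N8-C1 is 1.46 Å long (bond order 0.91), O9-C1 is 2.52 Å long (0.02). The point at 76% of that stretch is not the path's end: its energy stands 11.2 kcal/mol above the minimum at the product end of the path. For the step as a whole, the calculation gives a reaction energy of -22.7 kcal/mol at B3LYP-D3(BJ)/def2-SVP in the gas phase, in electronic energy, between the minima at the two ends of the path.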